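How far along its path does the saddle point of this step lie, `CO[C@@H:3]1[CH:9]=[CH:4][CH2:1][S:7]1(=O)=O>>CO/[CH:3]=[CH:9]\[CH:4]=[CH2:1].O=[S:7]=O`, and where does that stand among steps of its kind?

Two bonds have to break, C3-S7 and C1-S7, and no bond has to be made between atoms that start apart. The step drawn here, read from left to right, is a cheletropic loss of sulfur dioxide from a 3-sulfolene to a diene.

Let us go through the reactant `CO[C@@H:3]1[CH:9]=[CH:4][CH2:1][S:7]1(=O)=O` atom by atom. It holds a five-membered ring of four carbons and one sulfur. Walk around that ring from the sulfur: S7 is bonded to C3, C3 to C9, C9 to C4 by the drawn double bond, C4 to C1, and C1 back to S7. S7 also carries two oxygens, each drawn with a double bond.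

Now look at what sits on the two carbons bonded to S7, as they are not alike. C3 bears a methoxy group, joined through its oxygen, and one hydrogen, and it is a stereocentre as drawn. C1 is a methylene carbon with two hydrogens and no other group. C9 stands next to C3 and C4 stands next to C1, so each of these two carbons has a carbon of the ring double bond beside it. C9 and C4 carry one hydrogen each.

What happens to the carbons can be read from the right-hand side. Losing S7 leaves the four carbons as an open chain, the product `[CH2:1]=[CH:4]/[CH:9]=[CH:3]\OC`. C3-C9 rises to a double bond, C4-C1 rises to a double bond, and C9-C4 drops to a single bond. No hydrogen moves: every carbon keeps the hydrogens it had. The methoxy group stays on C3, which is now a carbon of a double bond and no longer a stereocentre. The product is drawn with the methoxy oxygen and C4 on the same side of the double bond between C3 and C9. The sulfur keeps its two oxygens and leaves as `O=S=O`.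

So the change in bonds comes to two breaks at S7 and a shift of the double bonds along the carbon chain.

Energies are electronic, at B3LYP-D3(BJ)/def2-SVP in the gas phase, counted from the minimum at the reactant end of the path; how far a bond has come means the share made of its change in Wiberg bond order between the path's two ends. 14.2 kcal/mol is the barrier, -5.1 kcal/mol the reaction energy. At the saddle point C3-S7 measures 2.45 Å (bond order 0.29) and C1-S7 measures 2.10 Å (bond order 0.50). There the two breaking bonds have come 47% of their way on the mean; in its class, 408 steps computed alike, the median is 54% and eight of ten lie between 50% and 58%: this step lies under the lower end of that span. Of these steps the half with a reaction energy of +1.1 kcal/mol or under has its saddle points at a median of 54%, the other half at 55%: within a point of each other: in this class the two halves do not part; this step is of the half with the lower reaction energies. Beside two other classes computed alike, from the most downhill on, each with its median reaction energy and the median of how far the bonds have come at its saddle points: 118 steps of the kind a 1,3-dipolar cycloaddition of a nitrile oxide to an alkyne: -76.2 kcal/mol, 18%; 54 steps of the kind a ring closure of an alpha-diazoimine to a 1,2,3-triazole: -22.4 kcal/mol, 20%; this step's own class, 408 steps: +1.1 kcal/mol, 54%. A next step of this step's class has 4 points to allow for around the class's median: eight of ten or more of its steps keep within that. With the geometries unchanged, a better level, ωB97M-V/def2-TZVP, gives this step a barrier of 28.2 kcal/mol. For steps of this kind ωB97M-V/def2-TZVP puts the reaction energy about 13 kcal/mol higher than B3LYP-D3(BJ)/def2-SVP does, which would make it about +8 kcal/mol for this step. In electronic energy the step is therefore uphill, not downhill. At ωB97M-V/def2-TZVP the median reaction energy for this step's class would be about +14 kcal/mol in place of +1.1 kcal/mol.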